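The bonds to be made in `[N-:8]=[N+:6]=[O:2].COc1cccc([C:5]#[C:7]C)c1>>COc1cccc(-[c:5]2[n:8][n:6][o:2][c:7]2C)c1` are O2-C7 and N8-C5. As drawn, from left to right, this step is a 1,3-dipolar cycloaddition of nitrous oxide to an alkyne. No bond has to be broken outright. Nitrous oxide is drawn as a chain of three atoms, with N6 in the centre carrying the formal positive charge, N8 at one end carrying the formal negative charge, and an uncharged O2 at the other end. The two ends of the alkyne differ: C7 bears a methyl group, and C5 bears a benzene ring with a methoxy group meta to C5. Of the two new bonds, O2-C7 joins the oxygen end of the chain to the methyl-bearing carbon, and N8-C5 joins the nitrogen end to the aryl-bearing carbon. The product is an oxadiazole, a ring of five atoms running O2, N6, N8, C5, C7, and it carries no formal charges. The triple bond between C7 and C5 is a ring bond in that product, and the drawn double bonds O2-N6 and N6-N8 of nitrous oxide are ring bonds there too. Every barrier is taken from the separated molecules; all barriers rest on electronic energies from B3LYP-D3(BJ)/def2-SVP; nothing was optimised in a solvent model: the gas-phase geometries are kept, and the energy in such a model is computed on them as they are. The barrier of this step is 26.4 kcal/mol in a conductor-like polarizable continuum model of acetonitrile, 25.6 kcal/mol in the SMD (solvation model based on density) continuum model of acetonitrile: a change of -0.8 kcal/mol. Across the 99 steps counted in this class, the median shift of the barrier is -1.1 kcal/mol; eight of ten lie between -1.2 kcal/mol and -0.7 kcal/mol; this step is one of the counted; it lies within that span. If a further step of this class is in question, the barrier in the conductor-like model of acetonitrile less 1.1 kcal/mol serves as the estimate of the one in the SMD model of acetonitrile; the margin that goes with the estimate is 0.4 kcal/mol, the span's greatest distance from the median; the margin is on the shift alone, not on how true either model is. This step's barrier by the rule is 26.4 kcal/mol less 1.1 kcal/mol, which is 25.3 kcal/mol; in the SMD model of acetonitrile the calculation finds 25.6 kcal/mol; the gap, 0.3 kcal/mol, lies inside the margin; had nothing been taken off, 0.8 kcal/mol would lie between the two.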